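In the reaction `C/[N+:9]([O-:6])=[CH:4]/c1ccc(F)cc1.FC(F)(F)[C:8]#[CH:1]>>C[N:9]1[O:6][C:8](C(F)(F)F)=[CH:1][C@H:4]1c1ccc(F)cc1`, the left-hand molecule carries a para-fluorophenyl group and one hydrogen on C4 and a methyl group on N9, the atom next to C4, while its partner carries a trifluoromethyl group on C8 and one hydrogen on C1. As drawn, from left to right, this step is a 1,3-dipolar cycloaddition of a nitrone to an alkyne. The nitrone is a neutral molecule drawn with separated formal charges, positive on N9 and negative on O6, and with a double bond between N9 and C4. The alkyne is a terminal one: C1 stands at the end of the chain, joined to C8 by a triple bond. On the product side there is one neutral molecule, built around a ring of five atoms that contains a nitrogen-oxygen bond. Two bonds are new there. C4-C1 forms between the former double-bond carbon of the nitrone and the hydrogen-bearing end of the alkyne. O6-C8 forms between the nitrone oxygen and the alkyne carbon that bears the trifluoromethyl group. No connection between two atoms is missing from the product; the bonds that are gone are multiple bonds. C4-N9 drops to a single bond, and C1-C8 drops to a double bond. The formal charges on N9 and O6 are absent from the product. C4 is a stereocentre in the product, drawn with one defined configuration. The level is B3LYP-D3(BJ)/def2-SVP in the gas phase, for geometries and harmonic frequencies too; both reaction energies are differences between the separate, relaxed molecules of the two sides, product side less reactant side; in this class two molecules become one. In electronic energy the reaction energy is -47.5 kcal/mol, with zero-point energy -44.2 kcal/mol: this step's correction comes to +3.3 kcal/mol. Every vibration keeps some energy even at absolute zero, its zero-point energy; where two molecules join, part of their translation and rotation turns into new vibrations, which add to the product side's zero-point energy. Class aside, over 22,029 computed steps in which two molecules become one, none larger than 28 non-hydrogen atoms, the median correction is +4.5 kcal/mol, four in five from +3.4 kcal/mol to +5.6 kcal/mol; for a similar step of a class not counted here: add 4.5 kcal/mol to its electronic reaction energy; margin 1.1 kcal/mol. That count is mostly of cycloadditions, though, and a whole class of any kind can lie outside its margin. The 424 steps counted for this class have their median correction at +3.9 kcal/mol, and four in five of the corrections lie between +3.3 kcal/mol and +4.3 kcal/mol; the step told here stands at the lower end of that range. For a further step of the class: add 3.9 kcal/mol to its electronic reaction energy to obtain the one with zero-point energy; margin 0.6 kcal/mol, as far as that range reaches from the median; the two margins come from how far the corrections scatter; the error of the level itself is in neither. This step by the coarser rule: -43.0 kcal/mol, against -44.2 kcal/mol from the calculation, a gap of 1.2 kcal/mol, outside that rule's margin of 1.1 kcal/mol. Worked with the class's median, -47.5 kcal/mol plus 3.9 kcal/mol comes to -43.6 kcal/mol, 0.6 kcal/mol from the computed -44.2 kcal/mol, inside the class's margin of 0.6 kcal/mol; here the class's rule comes nearer.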